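Looking at `COC[S-:9].C[S:3][S:6]c1cccc(Cl)c1>>COC[S:9][S:6]c1cccc(Cl)c1.C[S-:3]`, which molecule gives electrons to which, and how does the step run from one side to the other?

Begin with the frontier orbitals of the two molecules: partner A is `COC[S-:9]`, which bears S9, and partner B is `C[S:3][S:6]c1cccc(Cl)c1`, which bears S3 and S6. The calculation places the HOMO of partner A at -5.1 eV at B3LYP-D3(BJ)/ma-def2-SVP (with p functions on hydrogen), with the LUMO of partner A at 0.5 eV at B3LYP-D3(BJ)/ma-def2-SVP (with p functions on hydrogen) above it. Beside these stand the HOMO of partner B at -6.7 eV at B3LYP-D3(BJ)/ma-def2-SVP (with p functions on hydrogen) and the LUMO of partner B at -1.8 eV at B3LYP-D3(BJ)/ma-def2-SVP (with p functions on hydrogen). Which filled orbital lies closer to which empty one? The gap from the HOMO of partner A to the LUMO of partner B at B3LYP-D3(BJ)/ma-def2-SVP (with p functions on hydrogen), 3.3 eV, is smaller than the gap from the HOMO of partner B to the LUMO of partner A at B3LYP-D3(BJ)/ma-def2-SVP (with p functions on hydrogen), 7.2 eV.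

That pairing points to a question we can settle only at the saddle point, and we will return to it. Now turn to the bonds themselves. As drawn, from left to right, this step is a thiol-disulfide exchange, in which a thiolate attacks one sulfur of a disulfide and the other sulfur leaves as a thiolate. This calculation treats one thiolate anion and one disulfide in a continuum model of the solvent, with no explicit solvent molecule and with no thiol or added base.

Read the structures atom by atom. S9 is the thiolate sulfur, and it sits on a methylene carbon that also carries a methoxy group. In the disulfide, S3 carries a methyl group, while S6 carries a benzene ring with a chlorine at the meta position. Comparing the two sides, S9-S6 forms and S6-S3 breaks, and S3 leaves with its methyl group as a thiolate.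

What do these two bonds look like at the transition state? The optimised structure has lengths of 2.44 Å for S9-S6 and 2.56 Å for S6-S3 at the transition state. For scale, the path starts with an S6-S3 distance of 2.11 Å at the reactant end of the path and finishes with an S9-S6 distance of 2.16 Å at the product end of the path.

Lengths alone leave open how far each bond has changed, so we need a second measure: the bond orders are of Wiberg's kind, in the IAO basis and the charges are IAO charges, at B3LYP-D3(BJ)/ma-def2-SVP (with p functions on hydrogen). The saddle point carries a bond order of 0.53 for S9-S6 at the transition state and a bond order of 0.42 for S6-S3. Has one bond come further than the other? S9-S6 has covered 60% of the way to its product bond order, and S6-S3 has covered 63% of the way to its product bond order. Put briefly, at the transition state, S6-S3 and S9-S6 are about equally far along. Where does that place the saddle point between reactant and product? On average the two forming and breaking bonds stand at 62% of their change in bond order at the transition state, and this is a late transition state.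

Back to our opening question: which way has the charge moved by this point? Partner A has given up 0.59 e of charge at the transition state, and partner B has taken up 0.59 e of charge at the transition state.

Now the energies. Unless something else is named, barriers are counted from the separated molecules and given in free energy (harmonic, 1 atm), in a conductor-like polarizable continuum model of water, at ωB97M-V/def2-TZVP//B3LYP-D3(BJ)/ma-def2-SVP (with p functions on hydrogen); the geometries were optimised in that medium too. What does it cost to bend each partner into its shape at the saddle point? The electronic distortion energy of partner B at B3LYP-D3(BJ)/ma-def2-SVP (with p functions on hydrogen) in a conductor-like polarizable continuum model of water, 18.2 kcal/mol, is larger than that of partner A, 0.5 kcal/mol. Against that cost stands an electronic interaction energy of -20.7 kcal/mol between the two distorted partners at the transition state at B3LYP-D3(BJ)/ma-def2-SVP (with p functions on hydrogen) in a conductor-like polarizable continuum model of water.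

How high is the climb overall? The calculation gives a barrier of 18.0 kcal/mol above the separated molecules, in free energy (harmonic, 1 atm) at ωB97M-V/def2-TZVP//B3LYP-D3(BJ)/ma-def2-SVP (with p functions on hydrogen) in a conductor-like polarizable continuum model of water. And where does the step end? It ends with a reaction energy that comes to 3.5 kcal/mol between the separate, relaxed molecules of the two sides, in free energy (harmonic, 1 atm) at ωB97M-V/def2-TZVP//B3LYP-D3(BJ)/ma-def2-SVP (with p functions on hydrogen) in a conductor-like polarizable continuum model of water.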